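In `CC[C:5](C(=O)OC)=[N+:6]=[N-:3]` the carbon C5 carries an ethyl group and an ester group, and N6 and N3 complete the diazo group. In `c1cc([C:9]#[CH:7])ccn1` the alkyne carbon C9 carries a pyridine ring, while C7 carries only hydrogen.

What is drawn? The step reads `CC[C:5](C(=O)OC)=[N+:6]=[N-:3].c1cc([C:9]#[CH:7])ccn1>>CC[C@@:5]1(C(=O)OC)[N:6]=[N:3][C:9](c2ccncc2)=[CH:7]1`.

The step drawn here, read from left to right, is a 1,3-dipolar cycloaddition of a diazo compound to an alkyne.

Which bonds change? Two bonds form, C5-C7 and N3-C9. C5-N6 drops to a single bond, and C7-C9 drops from a triple to a double bond. The product has a five-membered ring, and C5 keeps its ethyl and ester groups.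

What should the structures alone lead one to expect? One would expect the ester group to stabilise the dipole and make it less reactive. The forecaster reasoned that the pyridine ring should lower the empty orbital of the alkyne. The forecaster reasoned that alkynes should be slightly less reactive than alkenes. It concluded that the barrier should stand somewhat above that of a simple diazoalkane with an activated alkene. The forecaster expected two strong sigma bonds to replace pi bonds, and it judged that the step should run strongly downhill.

How high is the climb? In what follows, here the level is ωB97M-V/def2-TZVP//B3LYP-D3(BJ)/def2-SVP in the gas phase, energies are told in electronic energy and a barrier is measured from the separated molecules, save where something else is named. The calculation arrives at a 15.9 kcal/mol barrier in electronic energy above the separated molecules at ωB97M-V/def2-TZVP//B3LYP-D3(BJ)/def2-SVP in the gas phase. For this height, the blind forecast of 21.0 kcal/mol for the barrier in electronic energy above the separated molecules at ωB97M-V/def2-TZVP//B3LYP-D3(BJ)/def2-SVP in the gas phase came out 5.1 kcal/mol too high.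

Where does the count begin? The two partners also form a complex at the reactant end of the path. Starting from that minimum, the climb is a 22.4 kcal/mol barrier in electronic energy above the complex of the two partners at ωB97M-V/def2-TZVP//B3LYP-D3(BJ)/def2-SVP in the gas phase. Counted from the complex of the two partners the barrier in electronic energy at B3LYP-D3(BJ)/def2-SVP in the gas phase is 8.7 kcal/mol higher than counted from the separated molecules. The depth of the complex is no sharp number here: in a double-zeta basis close partners borrow each other's basis functions, and that lowers both the complex and the transition state by a few kcal/mol against the separated molecules.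

What does the method contribute? Keeping the structures of the saddle point and of the minima on both sides as B3LYP-D3(BJ)/def2-SVP gave them, the barrier in electronic energy above the separated molecules in the gas phase is 12.3 kcal/mol at B3LYP-D3(BJ)/def2-SVP, 15.9 kcal/mol at M06-2X/6-311+G(d,p), 18.1 kcal/mol at M06-2X/def2-TZVP, 13.4 kcal/mol at PBE0-D3(BJ)/def2-TZVP and 15.9 kcal/mol at ωB97M-V/def2-TZVP. Each shift below starts from the level that made the geometries. First, set against B3LYP-D3(BJ)/def2-SVP, M06-2X/6-311+G(d,p)//B3LYP-D3(BJ)/def2-SVP raises the barrier, counted from the separated molecules, by 3.6 kcal/mol; both barriers are in electronic energy in the gas phase. Next, set against B3LYP-D3(BJ)/def2-SVP, M06-2X/def2-TZVP//B3LYP-D3(BJ)/def2-SVP raises the barrier, counted from the separated molecules, by 5.8 kcal/mol; both barriers are in electronic energy in the gas phase. Then, set against B3LYP-D3(BJ)/def2-SVP, PBE0-D3(BJ)/def2-TZVP//B3LYP-D3(BJ)/def2-SVP raises the barrier, counted from the separated molecules, by 1.1 kcal/mol; both barriers are in electronic energy in the gas phase.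

What does a surrounding continuum do? Two solvents, each in two models, answer this. The barrier, counted from the separated molecules, moves by 0.7 kcal/mol on the way from the gas phase into a conductor-like polarizable continuum model of acetonitrile, at B3LYP-D3(BJ)/def2-SVP, in electronic energy: the two values count as about the same, and the barrier, counted from the separated molecules, moves by 0.3 kcal/mol on the way from the gas phase into the SMD (solvation model based on density) continuum model of acetonitrile, at B3LYP-D3(BJ)/def2-SVP, in electronic energy: the two values count as about the same. For the second solvent, the barrier, counted from the separated molecules, moves by 0.4 kcal/mol on the way from the gas phase into a conductor-like polarizable continuum model of toluene, at B3LYP-D3(BJ)/def2-SVP, in electronic energy: the two values count as about the same, and the barrier, counted from the separated molecules, moves by 0.1 kcal/mol on the way from the gas phase into the SMD (solvation model based on density) continuum model of toluene, at B3LYP-D3(BJ)/def2-SVP, in electronic energy: the two values count as about the same.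

Where does the step lead? The two sides show a reaction energy that comes to -49.8 kcal/mol in electronic energy between the separate, relaxed molecules of the two sides at ωB97M-V/def2-TZVP//B3LYP-D3(BJ)/def2-SVP in the gas phase. On this quantity, the blind forecast of -42.0 kcal/mol for the reaction energy in electronic energy between the separate, relaxed molecules of the two sides at ωB97M-V/def2-TZVP//B3LYP-D3(BJ)/def2-SVP in the gas phase came out 7.8 kcal/mol too high. The path shows a reaction energy that comes to -43.2 kcal/mol in electronic energy between the minima at the two ends of the path at ωB97M-V/def2-TZVP//B3LYP-D3(BJ)/def2-SVP in the gas phase. The geometry's own method shows a reaction energy that comes to -38.2 kcal/mol in electronic energy between the minima at the two ends of the path at B3LYP-D3(BJ)/def2-SVP in the gas phase.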